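The bonds to be made and broken can be read from the drawing, label by label: `c1ccc([C:1]#[N+:5][S-:3])cc1.CO[CH:9]=[CH2:4]>>CO[C@H:9]1[C:1](c2ccccc2)=[N:5][S:3][CH2:4]1`. The step drawn here, read from left to right, is a 1,3-dipolar cycloaddition of a nitrile sulfide to an alkene. Two bonds have to be made, C1-C9 and S3-C4, and no bond has to be broken outright. Two bonds give up order instead: C1-N5 is drawn as a triple bond in the nitrile sulfide and as a double bond in the product, and C9-C4 drops to a single bond.

The nitrile sulfide `[S-:3][N+:5]#[C:1]c1ccccc1` is a short chain of three heavy atoms, C1, N5 and S3, with a phenyl ring on C1. N5 carries the formal plus charge and S3 the formal minus charge, and the nitrogen-sulfur bond stays in place through the step. The alkene `[CH2:4]=[CH:9]OC` is methyl vinyl ether, and its two ends differ. C9 carries a methoxy group and one hydrogen, while C4 is the methylene end, with two hydrogens and no other substituent. The phenyl ring and the methoxy group take no part in any bond change and stay on the carbons they start on. The phenyl-bearing carbon C1 is joined to the methoxy-bearing carbon C9, and the sulfur end S3 is joined to the methylene end C4.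

The product is a neutral five-membered ring of C1, N5, S3, C4 and C9, with the formal charges gone. C1 now bears the phenyl ring, C9 and its double bond to N5. S3 now bears N5 and C4, and C9 is a stereocentre, drawn as one enantiomer.

Electronic energies in the gas phase, barriers from the separated molecules; both levels on geometries from B3LYP-D3(BJ)/def2-SVP. The barrier of this step: 15.0 kcal/mol at M06-2X/def2-TZVP; 13.4 kcal/mol at ωB97M-V/def2-TZVP; the move, -1.6 kcal/mol. The class's own record, 462 steps computed alike: a median move of -1.4 kcal/mol, eight of ten from -2.1 kcal/mol to -0.9 kcal/mol: this step lies inside that span. What to allow for on a next step of this class computed alike: 0.7 kcal/mol around the barrier at M06-2X/def2-TZVP with the class's median added, as in eight of ten or more of these steps. On this step itself 15.0 kcal/mol with the median added gives 13.6 kcal/mol, 0.2 kcal/mol from the 13.4 kcal/mol at ωB97M-V/def2-TZVP: within that allowance; taken as it is, the barrier at M06-2X/def2-TZVP misses that at ωB97M-V/def2-TZVP by 1.6 kcal/mol; this step is itself among the 462 steps counted.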